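Which bonds have to be made and broken in `C[C:1](=[CH:7][CH-:2][N+:5](c1ccc(Cl)cc1)=[CH2:10])[CH3:4]>>C[C:1](/[CH:7]=[CH:2]\[N:5](c1ccc(Cl)cc1)[CH3:10])=[CH2:4]`? You have to make H4-C10 and break H4-C4. As drawn, from left to right, this step is a [1,6] shift of hydrogen from a methyl group, cis to the dipole on the far carbon of the vinyl group, to the methylene end of a vinyl azomethine ylide, giving an N-methyl-1-aminodiene.

What is the molecule on the left? It is one neutral molecule with two formal charges on neighbouring atoms: plus on N5, which also bears a para-chlorophenyl group, and minus on C2. N5-C10 is drawn as a double bond, and C1-C7 is the drawn double bond of the vinyl group. C4 is one of two methyl carbons on C1, and it holds H4. Count along the chain from C4 to C10 and you meet six atoms: C4, C1, C7, C2, N5, C10.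

And the molecule on the right? It is also one neutral molecule, but you will find no formal charge on any atom: the plus on N5 and the minus on C2 are gone. What has become of C4? It has lost H4 and keeps two hydrogens, and C4-C1 rises to a double bond. C10 starts with two hydrogens and, with the former H4, holds three; it is now a methyl group on N5, and N5-C10 drops to a single bond. What about the chain between them? C1-C7 drops to a single bond, and C7-C2 rises to a double bond, with C1 and N5 drawn cis across it.

Geometries, harmonic frequencies and energies are all computed at B3LYP-D3(BJ)/def2-SVP in the gas phase; the two reaction energies told here are taken between the reactant and the product, each at its lowest located minimum, as the product side's energy less the reactant side's; in this class one molecule becomes another; each species counts as an ideal gas at 1 atm, 298.15 K; what is called the entropy term is minus the temperature times the change of entropy: plus where entropy is lost, minus where it is gained. The correction of this step is +2.2 kcal/mol: its reaction energy is -24.7 kcal/mol in electronic energy and -22.5 kcal/mol in free energy. The entropy term alone comes to +0.8 kcal/mol: as many molecules leave as entered, and what changes is mostly vibration; zero-point energy and thermal enthalpy make up the other +1.4 kcal/mol of the correction. For the 17,607 computed steps of whatever class in which one molecule becomes another, the largest with 26 non-hydrogen atoms, the corrections have +0.1 kcal/mol as their median, and four in five of them lie from -1.6 kcal/mol to +3.1 kcal/mol; without a class to go by, the rule by the count of molecules gives the estimate: the electronic reaction energy itself, with a margin of 3.0 kcal/mol. For the 127 steps counted in this class alone the correction has a median of +1.4 kcal/mol and spans +0.3 kcal/mol to +2.5 kcal/mol in four cases of five; this step's own correction lies inside that range. The reaction energy in free energy of a further step of this class is estimated as its electronic reaction energy plus 1.4 kcal/mol, the margin being 1.1 kcal/mol, that range's farthest reach from its median, which covers at least four in five of the counted steps; what the margin covers is the correction's spread, not the error of a reaction energy; this class's margin exceeds half of its median correction (1.1 kcal/mol against 1.4 kcal/mol): four in five counted steps are corrected the same way, by anything from +0.3 kcal/mol to +2.5 kcal/mol, so the class's rule gives the sign rather than the amount. This step by the count of molecules: -24.7 kcal/mol unchanged, against -22.5 kcal/mol from the calculation, a gap of 2.2 kcal/mol, inside the count's margin of 3.0 kcal/mol. With the class known, -24.7 kcal/mol plus 1.4 kcal/mol comes to -23.3 kcal/mol, which leaves 0.8 kcal/mol to the computed -22.5 kcal/mol, inside the class's margin of 1.1 kcal/mol; of the two the class's rule lands nearer.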